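In `[H]/[N:3]=[CH:4]/N.N[CH2:6][CH2:2]N>>N[CH2:4][NH2:3].N/[CH:6]=[CH:2]/N`, C4-H2 forms, N3-H6 forms, H2-C2 breaks and H6-C6 breaks. A class here gathers steps in which the same bonds change; in this step a carbon-hydrogen bond forms, a hydrogen-nitrogen bond forms, two carbon-hydrogen bonds break, a carbon-carbon single bond becomes a double bond and a carbon-nitrogen double bond becomes a single bond; its fellow members are steps that start from two molecules, from a public data set, recomputed here. The class takes in which changing bonds share an atom and leaves out all else in a structure; in size the members go up to 9 non-hydrogen atoms. The molecule on the left is formamidine: C4 bears one hydrogen and an amino group and has a double bond to N3, and N3 bears one hydrogen. Its partner is ethylenediamine: C6 and C2 are joined by a single bond, and each of these carbons bears an amino group and two hydrogens. H6 is one of the two hydrogens on C6, and H2 is one of the two on C2. Read as a synthetic chemist reads it, the diamine hands two hydrogens, one from each of its carbons, to the other molecule. C4-N3 drops to a single bond, and C6-C2 rises to a double bond. At the saddle point the reacting atoms C4, H2, C2, C6, H6 and N3 form a ring of six atoms. One product is methanediamine, where C4 now bears two hydrogens and N3 is an amino nitrogen with two hydrogens. The other is ethene-1,2-diamine, with its new double bond between C6 and C2, and each of these two carbons now bears one hydrogen and an amino group. Both barriers count from the separated molecules, at B3LYP-D3(BJ)/def2-SVP, with geometries and harmonic frequencies of that level, as ideal gases at 298.15 K and 1 atm each; in this class two molecules meet at the saddle point. A free energy of activation holds more than the electronic barrier: the changes in zero-point energy and thermal enthalpy, and the entropy change times minus the temperature. +9.0 kcal/mol: that is the correction of this step, whose barrier is 47.9 kcal/mol in electronic energy and 56.9 kcal/mol in free energy. Taken alone the entropy term amounts to +12.8 kcal/mol; joining two freely moving molecules into one unit at the saddle point trades translation and rotation for vibration. Four in five of 43 counted steps of the class show a correction from +7.4 kcal/mol to +9.4 kcal/mol, median +8.6 kcal/mol; this step's correction lies inside that range. On a further step of the class add 8.6 kcal/mol to the electronic barrier and keep a margin of 1.2 kcal/mol: that held in at least four of five counted steps. Checked on this step itself: 56.5 kcal/mol from the rule, 56.9 kcal/mol from the calculation, a distance of 0.4 kcal/mol, inside the margin. B3LYP-D3(BJ)/def2-SVP puts this step's electronic barrier too low: on the same geometries ωB97M-V/def2-TZVP gives 58.3 kcal/mol.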